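Start with the drawing and the groups around the reacting atoms: `O=[N+]([O-])c1ccc([N+:5](=[CH2:8])[CH-:9]/[CH:4]=[CH:1]\[CH3:10])cc1>>O=[N+]([O-])c1ccc([N:5]([CH3:8])/[CH:9]=[CH:4]\[CH:1]=[CH2:10])cc1`. On the left, N5 carries the benzene ring with its nitro group at the opposite position, and it bears a formal plus charge. N5 is double-bonded to the methylene carbon C8 and also bonded to C9, which bears a formal minus charge. From C9 the chain runs on through C4 and C1, which share a double bond, and ends at the methyl carbon C10, the carbon that holds H10.

The step drawn here, read from left to right, is a [1,6] shift of hydrogen from a methyl group, cis to the dipole on the far carbon of the vinyl group, to the methylene end of a vinyl azomethine ylide, giving an N-methyl-1-aminodiene.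

Reading the two sides against each other, H10-C10 breaks and H10-C8 forms. C10-C1 rises to a double bond, and so does C4-C9. C1-C4 drops to a single bond, and so does N5-C8. On the right, C8 is a methyl group on an uncharged N5, and the chain is a diene.

A chemist reading this asks two plain questions. How high is the barrier to moving H10? And how far does that number differ from level to level? The saddle point and the minima on both sides were optimised at B3LYP-D3(BJ)/def2-SVP, and every other level is a single point on those geometries.

For the energies, unless the sentence names something else, read every energy as electronic energy at B3LYP-D3(BJ)/def2-SVP in the gas phase and every barrier as measured from the reactant at its lowest located minimum. The geometry's own level puts the step at a barrier of 2.9 kcal/mol above the reactant at its lowest located minimum, in electronic energy at B3LYP-D3(BJ)/def2-SVP in the gas phase. The first single point gives a barrier of 1.4 kcal/mol above the reactant at its lowest located minimum, in electronic energy at PBE0-D3(BJ)/def2-SVP//B3LYP-D3(BJ)/def2-SVP in the gas phase. The second gives a barrier of 3.2 kcal/mol above the reactant at its lowest located minimum, in electronic energy at PBE0-D3(BJ)/def2-TZVP//B3LYP-D3(BJ)/def2-SVP in the gas phase. The third gives a barrier of 2.5 kcal/mol above the reactant at its lowest located minimum, in electronic energy at ωB97X-D/def2-SVP//B3LYP-D3(BJ)/def2-SVP in the gas phase.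

What about the two ends of the step? The geometry's own level gives a -30.3 kcal/mol reaction energy between the reactant and the product, each at its lowest located minimum, in electronic energy at B3LYP-D3(BJ)/def2-SVP in the gas phase. The first single point gives a -30.8 kcal/mol reaction energy between the reactant and the product, each at its lowest located minimum, in electronic energy at PBE0-D3(BJ)/def2-SVP//B3LYP-D3(BJ)/def2-SVP in the gas phase. The second gives a -30.1 kcal/mol reaction energy between the reactant and the product, each at its lowest located minimum, in electronic energy at PBE0-D3(BJ)/def2-TZVP//B3LYP-D3(BJ)/def2-SVP in the gas phase. The third gives a -33.9 kcal/mol reaction energy between the reactant and the product, each at its lowest located minimum, in electronic energy at ωB97X-D/def2-SVP//B3LYP-D3(BJ)/def2-SVP in the gas phase.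

How far does each single-point barrier stand from the one at the geometry's own level? For the first single point, going from B3LYP-D3(BJ)/def2-SVP to PBE0-D3(BJ)/def2-SVP//B3LYP-D3(BJ)/def2-SVP, in electronic energy in the gas phase, lowers the barrier, counted from the reactant at its lowest located minimum, by 1.5 kcal/mol. For the second, going from B3LYP-D3(BJ)/def2-SVP to PBE0-D3(BJ)/def2-TZVP//B3LYP-D3(BJ)/def2-SVP, in electronic energy in the gas phase, moves the barrier, counted from the reactant at its lowest located minimum, by 0.3 kcal/mol: the two values count as about the same. For the third, going from B3LYP-D3(BJ)/def2-SVP to ωB97X-D/def2-SVP//B3LYP-D3(BJ)/def2-SVP, in electronic energy in the gas phase, moves the barrier, counted from the reactant at its lowest located minimum, by 0.4 kcal/mol: the two values count as about the same.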